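`c1ccc([C:6]#[N+:1][S-:4])cc1.c1coc([C:9]#[CH:5])c1`

The groups on the reacting atoms can be read directly from the drawing. In the first partner, C6 carries a phenyl ring and is triply bonded to N1, which bears a formal positive charge. The chain ends at S4, which bears a formal negative charge. In the second partner, C9 carries a furan ring and is triply bonded to C5, which bears a hydrogen. The reaction as drawn is `c1ccc([C:6]#[N+:1][S-:4])cc1.c1coc([C:9]#[CH:5])c1>>c1ccc(-[c:6]2[n:1][s:4][cH:5][c:9]2-c2ccco2)cc1`.

The step drawn here, read from left to right, is a 1,3-dipolar cycloaddition of a nitrile sulfide to an alkyne.

C6-C9 and S4-C5 are the new bonds. The product carries a five-membered ring with the phenyl and furan rings on adjacent carbons.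

The forecaster reasoned that the nitrile sulfide was a fragile, high-energy dipole with a weak nitrogen-sulfur linkage. The forecaster argued that the furan ring would raise the alkyne's filled orbital and narrow the gap to the dipole's empty orbital. The forecaster concluded that such a partner should add readily to the alkyne. The forecaster pictured two pi bonds traded for two new sigma bonds. It reasoned that the new ring would add its own stabilization and that the unstable dipole would be consumed. The step should therefore run strongly downhill.

Before any barrier can be quoted, its terms need fixing: energies are given in electronic energy at ωB97M-V/def2-TZVP//B3LYP-D3(BJ)/def2-SVP in the gas phase and a barrier is counted from the separated molecules, unless something else is named. For the saddle point, the calculation finds a 9.5 kcal/mol barrier at ωB97M-V/def2-TZVP//B3LYP-D3(BJ)/def2-SVP in the gas phase, in electronic energy, above the separated molecules.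

The blind forecast of 14.0 kcal/mol for the barrier in electronic energy above the separated molecules at ωB97M-V/def2-TZVP//B3LYP-D3(BJ)/def2-SVP in the gas phase was 4.5 kcal/mol too high.

The same saddle point can be quoted in other kinds of energy. Next comes a 9.9 kcal/mol barrier at ωB97M-V/def2-TZVP//B3LYP-D3(BJ)/def2-SVP in the gas phase, in electronic energy with zero-point energy, above the separated molecules. Enthalpy brings a 9.7 kcal/mol barrier at ωB97M-V/def2-TZVP//B3LYP-D3(BJ)/def2-SVP in the gas phase, in enthalpy, above the separated molecules. Free energy brings a 22.3 kcal/mol barrier at ωB97M-V/def2-TZVP//B3LYP-D3(BJ)/def2-SVP in the gas phase, in free energy (harmonic, 1 atm), above the separated molecules. Treating the low modes separately yields a 23.3 kcal/mol barrier at ωB97M-V/def2-TZVP//B3LYP-D3(BJ)/def2-SVP in the gas phase, in free energy (low modes after Grimme, 1 atm), above the separated molecules.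

The standard state of a free energy for dissolved molecules is the reference concentration at which each species is taken to be present, as a reference pressure is for a gas. Moving to that reference yields a 20.4 kcal/mol barrier at ωB97M-V/def2-TZVP//B3LYP-D3(BJ)/def2-SVP in the gas phase, in free energy (harmonic, 1 M), above the separated molecules. The low-mode treatment there comes to a 21.4 kcal/mol barrier at ωB97M-V/def2-TZVP//B3LYP-D3(BJ)/def2-SVP in the gas phase, in free energy (low modes after Grimme, 1 M), above the separated molecules.

The starting point of the count is a separate choice, and the two partners also form a complex at the reactant end of the path. Counted from there, the climb is a 17.1 kcal/mol barrier at ωB97M-V/def2-TZVP//B3LYP-D3(BJ)/def2-SVP in the gas phase, in electronic energy, above the complex of the two partners. The same zero in free energy brings an 18.9 kcal/mol barrier at ωB97M-V/def2-TZVP//B3LYP-D3(BJ)/def2-SVP in the gas phase, in free energy (harmonic, 1 M), above the complex of the two partners.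

The step leads to the product. The path has a -78.3 kcal/mol reaction energy at ωB97M-V/def2-TZVP//B3LYP-D3(BJ)/def2-SVP in the gas phase, in electronic energy, between the minima at the two ends of the path. The path also has a -68.7 kcal/mol reaction energy at B3LYP-D3(BJ)/def2-SVP in the gas phase, in electronic energy, between the minima at the two ends of the path. The step has a -86.4 kcal/mol reaction energy at ωB97M-V/def2-TZVP//B3LYP-D3(BJ)/def2-SVP in the gas phase, in electronic energy, between the separate, relaxed molecules of the two sides.

The blind forecast of -76.0 kcal/mol for the reaction energy in electronic energy between the separate, relaxed molecules of the two sides at ωB97M-V/def2-TZVP//B3LYP-D3(BJ)/def2-SVP in the gas phase was 10.4 kcal/mol too high.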